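At the reactant end of the path, before any bond has started to change, two molecules stand left of the arrow, and two others stand right of it: `C1CC[S:9]C1.N#Cc1ccc([C:2](=[O:5])[O:8][OH:4])cc1>>C1CC[S:9](=[O:4])C1.N#Cc1ccc([C:2]([OH:5])=[O:8])cc1`

As drawn, from left to right, this step is an oxidation of a sulfide or thiophene at sulfur by a peracid.

What is the sulfide? It is `C1CC[S:9]C1`, tetrahydrothiophene, a saturated ring of five atoms: four carbons and the sulfur S9. S9 is bonded to two methylene carbons of that ring and to nothing else. The ring carries no substituent, and S9 bears no oxygen yet.

What is the peracid? It is `N#Cc1ccc([C:2](=[O:5])[O:8][OH:4])cc1`, a benzene ring with two groups in para positions. One is a cyano group. The other is the peracid group, attached to the ring through C2. C2 holds a double bond to O5 and a single bond to O8. O8 is bonded to O4, and O4 is bonded to H4, the only hydrogen on any of the oxygens. The reacting atoms of this molecule thus form a chain running from C2 through O8 and O4 to H4, with O5 on C2 as a side arm.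

Which bonds form? There are two. The S9-O4 bond forms between the ring sulfur and the outer peroxide oxygen. The H4-O5 bond forms between the hydrogen and the oxygen that is drawn as the carbonyl oxygen on the left.

Which bonds break? There are also two, and both are at O4. The O4-O8 bond breaks, which cuts the peroxide link. The O4-H4 bond breaks too, which strips O4 of its hydrogen.

What happens between C2 and its two oxygens? The O8-C2 bond rises to a double bond, and the C2-O5 bond drops to a single bond. The two oxygens on C2 exchange their roles as drawn.

What stands on the right of the arrow? One product is the sulfoxide `[O:4]=[S:9]1CCCC1`, in which O4 sits on S9 and the ring of five atoms is intact. The other is the carboxylic acid `N#Cc1ccc([C:2](=[O:8])[OH:5])cc1`, in which O5 carries the former H4 and O8 is the carbonyl oxygen. The cyano group stands on the benzene ring as it did at the start. All six bond changes belong to this same step.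

At B3LYP-D3(BJ)/def2-SVP in the gas phase: electronic energies, counted from the complex of the two partners; a bond's progress is the share made of its change in Wiberg bond order between the path's two ends. 11.5 kcal/mol is the barrier, -43.4 kcal/mol the reaction energy. The saddle point in numbers: S9-O4 2.23 Å (bond order 0.40), H4-O5 1.74 Å (bond order 0.11), O4-H4 1.00 Å (bond order 0.75) and O4-O8 1.78 Å (bond order 0.55).

At the saddle point the four forming and breaking bonds have come 23% of their way on the mean; its class, 74 steps computed alike, has a median of 26%, with eight of ten from 22% to 32%: this step lies at the lower edge of that span, within a point of its end. These steps split at their median reaction energy, -41.7 kcal/mol: the more downhill half has its saddle points at a median of 24%, the other half at 28%: in this class the bonds have come less far at the saddle points of the more downhill steps; this step is of the more downhill half. Three classes, computed alike and ordered by their median reaction energies, each with that median and, behind it, the median of how far the bonds have come at its saddle points: this step's own class, 74 steps: -41.7 kcal/mol, 26%; 210 steps of the kind a four-electron ring opening of a 2H-oxete: -27.6 kcal/mol, 48%; 82 steps of the kind a loss of dihydrogen from a cyclohexa-1,4-diene to an arene: -2.6 kcal/mol, 48%. On a next step of this step's class allow for 6 points to either side of the class's median: eight of ten or more of its steps lie within that; less far the more downhill that next step is. Oxidised sulfur needs a larger basis than def2-SVP. With the geometries unchanged, a better level, ωB97M-V/def2-TZVP, gives this step a reaction energy of -54.5 kcal/mol. At ωB97M-V/def2-TZVP the median reaction energy for this step's class would be about -52 kcal/mol in place of -41.7 kcal/mol.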